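`CC[O:2][C@@:1]1(CCOC)[N:7]=[N:5]1>>CC[O:2][C:1]CCOC.[N:7]#[N:5]`

`CC[O:2][C@:1]1(CC(=O)OC)[N:7]=[N:5]1>>CC[O:2][C:1]CC(=O)OC.[N:7]#[N:5]`

As drawn, from left to right, either reaction is a loss of dinitrogen from a diazirine to a carbene.

Both reactions share one core: the methoxymethyl member and the methoxycarbonyl member each start from a diazirine, a three-membered ring of C1, N5 and N7 with a double bond between the two nitrogen atoms. C1, the ring carbon, carries four single bonds: to N5, to N7, to O2 of an ethoxy group, and to a methylene carbon that begins the side chain. In each member, C1-N7 and C1-N5 break, and no new bond forms. N7-N5 rises to a triple bond. The one group that is changed sits on that methylene carbon: the methoxymethyl member has a methoxymethyl group there, and the methoxycarbonyl member has a methoxycarbonyl group, an ester. The methylene carbon separates this group from C1: the group stands on the atom next to a reacting atom, and that atom neither gains nor loses a bond as drawn. Each member gives dinitrogen, made of N7 and N5, and a carbene centred on C1, which remains bonded to O2 and to the methylene carbon and so keeps the ethoxy group and the side chain.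

The barriers are told at B3LYP-D3(BJ)/def2-SVP, in the gas phase, all of them; at 1.0 kcal/mol or less a gap counts as too close to call; a barrier means, for both members, the height above the reactant at its lowest located minimum; no structure is optimised anew for the other kind of energy: geometries and harmonic frequencies are those of B3LYP-D3(BJ)/def2-SVP; to get the zero-point-corrected energy, the harmonic vibrations' zero-point energy is added to the electronic energy. In electronic energy one finds a barrier of 28.7 kcal/mol for the methoxymethyl member and of 27.3 kcal/mol for the methoxycarbonyl member; the gap is 1.4 kcal/mol, and the lower barrier is the methoxycarbonyl member's. In the zero-point-corrected energy, the methoxymethyl member has a barrier of 26.7 kcal/mol and the methoxycarbonyl member one of 25.6 kcal/mol: the two lie 1.1 kcal/mol apart, and the methoxycarbonyl member has the lower barrier. Between electronic energy and the zero-point-corrected energy the two barriers move by -2.0 kcal/mol (the methoxymethyl member) and -1.7 kcal/mol (the methoxycarbonyl member); the gap, the methoxycarbonyl member's barrier less the methoxymethyl member's, goes from -1.4 kcal/mol to -1.1 kcal/mol: a move of 0.3 kcal/mol. Over 102 counted pairs, made of 78 reactions of this class, a barrier's move has a median size of 2.3 kcal/mol, a gap's move one of 0.1 kcal/mol, and eight of ten gaps move by no more than 0.2 kcal/mol; counted over the 60 pairs whose gap is called in electronic energy: the same order in the zero-point-corrected energy in 58, the other order in none, too close to call in 2; the count holds this pair too. With a further pair of the class in view, what the gap is in electronic energy serves as the estimate in the zero-point-corrected energy, and 0.2 kcal/mol is what eight of ten keep within; against a gap's 0.1 kcal/mol, a barrier's own median move is 2.3 kcal/mol: twice as much or more; how true the harmonic treatment is lies outside these numbers. This pair's gap moves by 0.3 kcal/mol, beyond the 0.2 kcal/mol that eight of ten keep; and the order stands: the lower barrier is the methoxycarbonyl member's in electronic energy and in the zero-point-corrected energy.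

How often such an estimate holds was counted on some computed cases of the class; for further cases it may hold less often.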